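Phenyl member: `C[Se@:5](=[O:2])[C:1](C)(c1ccccc1)[CH3:8]>>C[Se:5][OH:2].C[C:1](c1ccccc1)=[CH2:8]`

Isopropyl member: `CC(C)[C:1](C)([CH3:8])[Se@@:5](C)=[O:2]>>CC(C)[C:1](C)=[CH2:8].C[Se:5][OH:2]`

The pair shown is made of two reactions of a single class: each time, from left to right as drawn, a selenoxide syn elimination.

One change separates the two drawings: where the phenyl member has a phenyl group on C1, the isopropyl member has an isopropyl group. Left-hand side, each time: one molecule, a selenoxide. Its selenium, Se5, carries a methyl group, a double bond to O2 and a single bond to C1. C1 is a quaternary carbon bonded to Se5, the varied group, a methyl group and C8, and C8 is a methyl carbon that holds H8. Right-hand side, each time: two molecules. One is the same for both members, a selenium species with a methyl group on Se5 and with O2 between Se5 and H8. The other is an alkene built on C1 and C8.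

Same bond changes in both members. H8-O2 forms. H8-C8 breaks, and C1-Se5 breaks. C8-C1 rises to a double bond. The selenium-oxygen bond is drawn double on the left and single on the right.

The varied group sits directly on C1, an atom whose bonds change, on both sides: on the quaternary carbon of the selenoxide at left, on an alkene carbon at right.

One definition serves both members: right-hand side less left-hand side, taken between the separate, relaxed molecules of the two sides; neither the level nor the medium changes: each number is a reaction energy at B3LYP-D3(BJ)/def2-SVP in the gas phase; structures are not part of the comparison: reactants and products are those of B3LYP-D3(BJ)/def2-SVP, and so are the harmonic frequencies; reaction energies are ranked with their signs, the more negative being the lower, and not ranked at 1.0 kcal/mol or less apart; the conditions behind a free energy are an ideal gas at 1 atm for each molecule, and 298.15 K; one molecule ends as two in both reactions: translation and rotation are gained at the cost of vibration, a gain of entropy that the free energy counts and the electronic energy does not.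

The phenyl member has a reaction energy of 3.3 kcal/mol in electronic energy, the isopropyl member one of 2.1 kcal/mol; the difference comes to 1.2 kcal/mol, and the lower value belongs to the isopropyl member.

For the reaction energy in free energy the calculation returns -11.7 kcal/mol for the phenyl member and -13.4 kcal/mol for the isopropyl member: the isopropyl member is lower in reaction energy by 1.7 kcal/mol.

The difference, the isopropyl member's reaction energy less the phenyl member's, is what a formal exchange would cost or give: the isopropyl member's reaction forwards together with the phenyl member's backwards.

From electronic energy to free energy, -15.0 kcal/mol is the shift of the phenyl member's reaction energy and -15.5 kcal/mol that of the isopropyl member's; the difference reads -1.2 kcal/mol in electronic energy and -1.7 kcal/mol in free energy and so changes by 0.5 kcal/mol.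

For this class the count runs over 67 pairs, which draw on 71 reactions: by size, reaction energies shift by 15.4 kcal/mol in the median and differences change by 0.7 kcal/mol; eight in ten differences change by no more than 1.5 kcal/mol; of 49 pairs with a lower member in electronic energy, that member is still the lower in free energy in 42, the other one in 1, and the call is too close in 6; this pair is one of the pairs counted for the class.

For one more pair from the class, take the difference as it stands in electronic energy and use that value in free energy: eight pairs out of ten stay within 1.5 kcal/mol; the lower member stays the lower in 42 of 49 pairs that can be ranked; single reaction energies are shifted at least twice as much, 15.4 kcal/mol against 0.7 kcal/mol in the median; the 1.5 kcal/mol reflects how the differences scatter, not how accurate the harmonic treatment is.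

Held against that rule, this pair's difference changes by 0.5 kcal/mol, within the rule's 1.5 kcal/mol; in electronic energy as in free energy, the lower reaction energy belongs to the isopropyl member.

How often such an estimate holds was counted on some computed cases of the class; for further cases it may hold less often.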